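I begin with the groups on the reacting atoms in `CC(C)(OC(F)(F)F)[C:8]#[CH:9].Cl[B:1](Cl)[Cl:5]>>CC(C)(OC(F)(F)F)/[C:8](=[CH:9]/[Cl:5])[B:1](Cl)Cl`. C8 is the inner alkyne carbon. The carbon next to it carries two methyl groups and a trifluoromethoxy group. C9 is the alkyne end and carries one hydrogen. B1 carries three chlorines, and Cl5 is one of them. C8-B1 is a new bond, C9-Cl5 is a new bond, and B1-Cl5 is lost. C8-C9 is drawn triple on the left and double on the right. As drawn, from left to right, this step is a haloboration of an alkyne, boron and the halogen adding to one side over four centres.

The forecaster pictured one concerted move led by the empty boron orbital. Charge should then build on C9, with only a hydrogen there to stabilise it. A tertiary, oxygen-bearing group beside the forming C8-B1 bond should also cost energy. The forecaster argued that the trifluoromethoxy group would disfavour charge nearby. The barrier should therefore stand above that of a simple electrophile adding to a plain alkyne. The forecaster reasoned that swapping a pi bond for a carbon-chlorine bond would be clearly downhill. A vinyl carbon-boron bond should add strength. The chlorine on the vinyl carbon and the group on C8 should temper that somewhat.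

Now I need numbers. What follows is electronic energy at ωB97M-V/def2-TZVP on geometries from B3LYP-D3(BJ)/def2-SVP in the gas phase wherever nothing else is named, with each barrier counted from the separated molecules. The saddle point stands at a 17.5 kcal/mol barrier in electronic energy above the separated molecules at ωB97M-V/def2-TZVP//B3LYP-D3(BJ)/def2-SVP in the gas phase. The blind forecast of 26.0 kcal/mol for the barrier in electronic energy above the separated molecules at ωB97M-V/def2-TZVP//B3LYP-D3(BJ)/def2-SVP in the gas phase was 8.5 kcal/mol too high.

I take the kinds of energy one at a time. Adding the vibrational ground state, I get an 18.1 kcal/mol barrier in electronic energy with zero-point energy above the separated molecules at ωB97M-V/def2-TZVP//B3LYP-D3(BJ)/def2-SVP in the gas phase. Enthalpy gives a 17.6 kcal/mol barrier in enthalpy above the separated molecules at ωB97M-V/def2-TZVP//B3LYP-D3(BJ)/def2-SVP in the gas phase. Free energy comes next, with a 31.0 kcal/mol barrier in free energy (harmonic, 1 atm) above the separated molecules at ωB97M-V/def2-TZVP//B3LYP-D3(BJ)/def2-SVP in the gas phase.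

Now the soft vibrations. In Grimme's treatment each vibration's entropy lies between that of a harmonic oscillator and that of a free rotor, the softer the vibration the closer to the rotor, while zero-point energy and enthalpy stay harmonic. That treatment yields a 31.5 kcal/mol barrier in free energy (low modes after Grimme, 1 atm) above the separated molecules at ωB97M-V/def2-TZVP//B3LYP-D3(BJ)/def2-SVP in the gas phase. I switch the standard state and find a 29.1 kcal/mol barrier in free energy (harmonic, 1 M) above the separated molecules at ωB97M-V/def2-TZVP//B3LYP-D3(BJ)/def2-SVP in the gas phase. With the low modes after Grimme, that standard state gives a 29.6 kcal/mol barrier in free energy (low modes after Grimme, 1 M) above the separated molecules at ωB97M-V/def2-TZVP//B3LYP-D3(BJ)/def2-SVP in the gas phase.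

Next I keep the geometries and change the method. With the saddle point and the minima on both sides kept as optimised at B3LYP-D3(BJ)/def2-SVP, the barrier in electronic energy above the separated molecules in the gas phase comes to 12.6 kcal/mol at B3LYP-D3(BJ)/def2-SVP, 12.5 kcal/mol at B3LYP-D3(BJ)/6-31G(d), 9.8 kcal/mol at PBE0-D3(BJ)/def2-SVP and 17.5 kcal/mol at ωB97M-V/def2-TZVP. I set each one against the geometries' own method. Set against B3LYP-D3(BJ)/def2-SVP, B3LYP-D3(BJ)/6-31G(d)//B3LYP-D3(BJ)/def2-SVP moves the barrier, counted from the separated molecules, by 0.1 kcal/mol, which counts as about the same, both in electronic energy in the gas phase. Set against B3LYP-D3(BJ)/def2-SVP, PBE0-D3(BJ)/def2-SVP//B3LYP-D3(BJ)/def2-SVP lowers the barrier, counted from the separated molecules, by 2.8 kcal/mol, both in electronic energy in the gas phase.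

Now I turn to where the step leads. The step has a reaction energy of -13.5 kcal/mol in electronic energy between the minima at the two ends of the path at ωB97M-V/def2-TZVP//B3LYP-D3(BJ)/def2-SVP in the gas phase. Its companion figure is a reaction energy of -15.1 kcal/mol in electronic energy between the minima at the two ends of the path at B3LYP-D3(BJ)/def2-SVP in the gas phase. I also note a reaction energy of -17.6 kcal/mol in electronic energy between the separate, relaxed molecules of the two sides at ωB97M-V/def2-TZVP//B3LYP-D3(BJ)/def2-SVP in the gas phase. The blind forecast of -29.0 kcal/mol for the reaction energy in electronic energy between the separate, relaxed molecules of the two sides at ωB97M-V/def2-TZVP//B3LYP-D3(BJ)/def2-SVP in the gas phase was 11.4 kcal/mol too low.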